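In `C=[CH:7][N:9](C)[CH:1]=[C:2](N)[NH2:8]>>[H]/[N:8]=[C:2](N)/[CH:1]=[N:9]\C.C=[CH2:7]`, N9 carries a methyl group and a vinyl group, and C7 is the vinyl carbon bound to N9. C1 stands next to N9, bears one hydrogen and is joined to C2 by a double bond. C2 carries two amino groups: N8 is the nitrogen of one of them, and H8 is one of its hydrogens.

Which bonds change can be read from the two sides. C7-H8 forms, while N8-H8 and N9-C7 break, and the vinyl group leaves as ethene with H8 on it. C2-N8 rises to a double bond, C2-C1 drops to a single bond and N9-C1 rises to a double bond. At the saddle point the reacting atoms form a ring of six atoms: H8, N8, C2, C1, N9 and C7.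

This saddle point and the minima on both sides were optimised at B3LYP-D3(BJ)/def2-SVP. Every other level in this text is a single point on those geometries. What does a change of level do to the barrier of this step, and how high is that barrier at each level? For the energies, what follows is electronic energy at B3LYP-D3(BJ)/def2-SVP in the gas phase wherever nothing else is named, with each barrier counted from the minimum at the reactant end of the path.

B3LYP/def2-SVP keeps the basis set of the geometry's own level. In electronic energy in the gas phase, the change from B3LYP-D3(BJ)/def2-SVP to B3LYP/def2-SVP//B3LYP-D3(BJ)/def2-SVP moves the barrier, counted from the minimum at the reactant end of the path, by 0.7 kcal/mol, which counts as about the same.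

ωB97M-V/def2-TZVP brings another functional and another basis set. In electronic energy in the gas phase, the change from B3LYP-D3(BJ)/def2-SVP to ωB97M-V/def2-TZVP//B3LYP-D3(BJ)/def2-SVP raises the barrier, counted from the minimum at the reactant end of the path, by 6.6 kcal/mol.

That settles the shifts and leaves the height of the barrier itself. On the geometries optimised at B3LYP-D3(BJ)/def2-SVP, the saddle point's and those of the minima on both sides, the barrier in electronic energy above the minimum at the reactant end of the path in the gas phase comes to 71.6 kcal/mol at B3LYP-D3(BJ)/def2-SVP, 72.3 kcal/mol at B3LYP/def2-SVP and 78.2 kcal/mol at ωB97M-V/def2-TZVP.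

How much energy lies between the two ends of the path? The step shows a reaction energy of 15.8 kcal/mol in electronic energy between the minima at the two ends of the path at B3LYP-D3(BJ)/def2-SVP in the gas phase. Beside it stands a reaction energy of 14.2 kcal/mol in electronic energy between the minima at the two ends of the path at B3LYP/def2-SVP//B3LYP-D3(BJ)/def2-SVP in the gas phase. The third entry for this step is a reaction energy of 15.2 kcal/mol in electronic energy between the minima at the two ends of the path at ωB97M-V/def2-TZVP//B3LYP-D3(BJ)/def2-SVP in the gas phase.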